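`O=[C:7]1[O:4][C@@H:2]2[CH:9]=[CH:6][C@@:10]1(C(F)(F)F)[C:5](C(F)(F)F)=[CH:11]2>>O=[C:7]=[O:4].FC(F)(F)[c:10]1[cH:6][cH:9][cH:2][cH:11][c:5]1C(F)(F)F`

`CO[C@:10]12[CH:6]=[CH:9][C@H:2]([O:4][C:7]1=O)[CH:11]=[C:5]2C(F)(F)F>>CO[c:10]1[cH:6][cH:9][cH:2][cH:11][c:5]1C(F)(F)F.O=[C:7]=[O:4]`

The two reactions drawn here belong to one class: read from left to right, each is a retro-Diels-Alder loss of carbon dioxide from the bicyclic adduct of a 2-pyrone and an alkyne.

The two structures differ at one position: C10 bears a trifluoromethyl group in the trifluoromethyl member and a methoxy group in the methoxy member. Each reactant is a bicyclic lactone with the bridgehead carbons C2 and C10, joined by three bridges of two atoms each. One bridge runs through O4 and C7, with C7 as the carbonyl carbon of the lactone. A second runs through C9 and C6, which share a carbon-carbon double bond, and a third runs through C11 and C5, which share another. C5 stands next to C10 and carries a trifluoromethyl group in both members. Two bonds break in both reactions, C10-C7 and C2-O4, and no bond forms between atoms that were apart in the reactant. The varied group thus stands on an atom of a breaking bond. O4-C7 rises to a double bond, and the lactone bridge departs as carbon dioxide, with C7 keeping its carbonyl oxygen. The carbons C10, C6, C9, C2, C11 and C5 make up the ring of the benzene product. In the trifluoromethyl member this benzene has trifluoromethyl groups on the adjacent carbons C10 and C5; in the methoxy member it has the methoxy group on C10 and the trifluoromethyl group on C5.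

At 1.0 kcal/mol or less a gap counts as too close to call; the level B3LYP-D3(BJ)/def2-SVP and the gas phase apply to every barrier here; both kinds of energy rest on the geometries computed at B3LYP-D3(BJ)/def2-SVP, and the harmonic frequencies are computed there too; the zero of both barriers is the reactant at its lowest located minimum; the zero-point-corrected energy is the electronic energy plus the zero-point energy of the harmonic vibrations.

In electronic energy the calculation gives 15.0 kcal/mol for the trifluoromethyl member and 12.8 kcal/mol for the methoxy member: the two lie 2.2 kcal/mol apart, and the methoxy member has the lower barrier.

In the zero-point-corrected energy the barrier is 13.2 kcal/mol for the trifluoromethyl member and 11.4 kcal/mol for the methoxy member; between the two lies a gap of 1.8 kcal/mol, the methoxy member being the lower.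

From electronic energy to the zero-point-corrected energy the trifluoromethyl member's barrier moves by -1.8 kcal/mol and the methoxy member's by -1.4 kcal/mol; the gap between the two, counted as the methoxy member's barrier less the trifluoromethyl member's, changes from -2.2 kcal/mol to -1.8 kcal/mol, by 0.4 kcal/mol.

For the 329 pairs counted in this class, which 247 reactions make up, the median size of a barrier's move is 1.7 kcal/mol, that of a gap's move 0.1 kcal/mol; 0.2 kcal/mol or less is the move of eight gaps in ten; 129 of the pairs have a gap that is called in electronic energy: in the zero-point-corrected energy the order is kept in 123 of these, turned round in none and too close to call in 6; this pair is among those counted.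

Should a further pair of this class come up, carry the gap over from electronic energy to the zero-point-corrected energy unchanged and allow 0.2 kcal/mol, which covers eight cases of ten; the barriers themselves move at least twice as far: 1.7 kcal/mol in the median against 0.1 kcal/mol; how true the harmonic treatment is lies outside these numbers.

Here the gap moves by 0.4 kcal/mol, which is beyond the allowance of 0.2 kcal/mol; and the order stands: the lower barrier is the methoxy member's in electronic energy and in the zero-point-corrected energy.

How often such an estimate holds was counted on some computed cases of the class; for further cases it may hold less often.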